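`[RhH2+:3]<-1<-2(<-[OH:1]C)(<-[CH2:7]=[CH:8]2Cn2nc(c3ccccc3c2=[O:4])Cc2c(cccc2)Cl)<-[P:2](C)(C)CCC[P:6]1(C)C`

A: Next to the metal sit a pair of phosphorus atoms from one chelate, a methanol oxygen, a terminal alkene held side-on and a pair of hydrogens, one of them H3. A propane chain joins the phosphorus atoms, each of which also carries a pair of methyl groups, and together they form a ring with the metal. The step runs like this: `[RhH2+:3]<-1<-2(<-[OH:1]C)(<-[CH2:7]=[CH:8]2Cn2nc(c3ccccc3c2=[O:4])Cc2c(cccc2)Cl)<-[P:2](C)(C)CCC[P:6]1(C)C>>[RhH+:3]<-1(<-[P:6](CCC[P:2]1(C)C)(C)C)([C@@H:8](Cn1c(=[O:4])c2c(c(n1)Cc1c(Cl)cccc1)cccc2)[CH3:7])<-[OH:1]C`

B: An arrow in the drawing shows a ligand atom that lends electrons to the metal, and neighbouring carbons with arrows are held side-on as one unit. In the starting complex Rh3 holds bis(dimethylphosphino)propane and methanol. The alkene carbon C8 carries a methylene that leads to a ring nitrogen of a benzo-fused ring with the carbonyl oxygen O4, and that ring also bears a chlorobenzyl group.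

A: What kind of step is this?

B: The step is a hydride shift from a cationic rhodium dihydride to the end carbon of a bound alkene. C7 is that end carbon, and H3 is the hydrogen on the move. C7-H3 forms, and Rh3-H3 and Rh3-C7 pass into an agostic contact. At the start the alkene is already lined up with the bond from Rh3 to H3.

A: Where do the figures come from?

B: Both geometries and energies were produced by a neural network potential named OrbMol v2. The complex is a singly charged cation, treated without a counterion. One arrangement of the ligands was computed. This is a single step of the cycle, from a complex treated as formed.

A: Before those figures came a blind forecast, which saw a note on the starting form, the drawing and the kind of step, and no number.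

B: The forecaster took the compact, strongly donating chelate and the weakly held methanol as a centre that needed little reorganisation, with H3 sliding onto C7 while C8 tightened into a full bond to the metal. The small methyl groups on phosphorus added almost no strain and the positive charge made the alkene more electrophilic, so it thought the barrier should be low. Yet the heterocycle-bearing methylene came to sit next to the metal, and the forecaster held that the electron-withdrawing ring nitrogen weakened that new bond a little (probably a mistake, as such groups usually strengthen a metal-alkyl bond), so it refused to call the barrier almost nil. It judged the exchange of a carbon-carbon pi bond and a rhodium-hydrogen bond for a carbon-hydrogen bond and a rhodium-carbon bond favourable, with the open site partly refilled by an agostic contact from the new methyl group or by O4, and it committed to a moderately downhill change. It placed the top of the barrier early to middling, with Rh3-H3 stretching only a little, as H3 stayed on the metal while it began to bridge to C7.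

A: What came out of the calculation?

B: OrbMol v2 imitates ωB97M-V/def2-TZVPD, and a small network taught at this level on like steps corrected the electronic energies. Electronic energies hold no zero-point energy, and a hydrogen moves in this step. Barriers count from the first minimum, as gas-phase electronic energy. The path then makes a climb of 3.0 kcal/mol to the saddle point. The path started from a single initial conformer.

A: And the forecast on that climb?

B: For the barrier the guess was 7.0 kcal/mol, 4.0 kcal/mol too high.

A: What about the overall energy?

B: Counted from the start, the final form is 2.9 kcal/mol lower. On the end minus the start the forecaster gave -8.0 kcal/mol, which is 5.1 kcal/mol too low. In one direction, forward or back, the barrier is near the error of the method.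

A: What does H3 do at the metal?

B: Rh3-H3 goes from 1.58 Å through 1.62 Å at the top of the barrier to 1.85 Å. On Rh3-H3 in the transition state the forecaster offered 1.68 Å, which is 0.06 Å too long.

A: And the carbons of the alkene?

B: At the top of the barrier Rh3-C7 is 2.24 Å; it is 2.26 Å in the starting form and 2.32 Å in the final form. Rh3-C8 is 2.16 Å at the top of the barrier and 2.08 Å in the final form. C8-C7 comes to 1.42 Å at the top of the barrier, against 1.38 Å in the starting form and 1.50 Å in the final form.

A: What about the phosphorus atoms of the chelate?

B: In the starting form Rh3-P2 is 2.36 Å, at the top of the barrier 2.32 Å, in the final form 2.23 Å. Rh3-P6 is 2.26 Å in the starting form, 2.30 Å at the top of the barrier and 2.35 Å in the final form.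

A: And the new bond to H3?

B: In the final form C7-H3 measures 1.18 Å. No length is given for C7-H3 at the saddle point, where the method is less sure.

A: Where do H3 and C7 end up, and what of the methanol hydrogen H1?

B: At the end H3 and C7 are held by Rh3 in an agostic contact that is not drawn. The contact H1···O4 keeps the value 1.6 Å from start to end.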